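What could the forecaster see? It had the structures, the bonds that change, the level and the medium. It saw no number from the calculation, and so it knew neither the height of the barrier nor any distance at the transition state.

What is drawn? The step is `O=C(OC)c1c(CNc2cc(ccc2)Cl)[c:2]([cH:8][c:1](c1C)OC)[O:7][C:4](C)([CH:3]=[CH2:10])C>>[CH2:10]([C@@H:8]1[C:1](=C(C)C(C(=O)OC)=C([C:2]1=[O:7])CNc1cccc(c1)Cl)OC)[CH:3]=[C:4](C)C`. In kind, the step is the Claisen rearrangement of an allyl aryl ether.

Which atoms take part? In the reactant, O7 links the ring carbon C2 to C4, and C4 bears two methyl groups and the vinyl group made of C3 and C10. Next to C2 on the ring stands C8, the one ring carbon that carries a hydrogen. In the product, C10 is bonded to C8, O7 is a ketone oxygen doubly bonded to C2, and the double bond joins C3 and C4. Thus C10-C8 forms and C4-O7 breaks. The six-membered ring of the product is no longer aromatic.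

What should the barrier be? The forecaster reasoned that the aromatic ring would be lost in the product and that this loss would weigh on the barrier. It reasoned that the breaking bond at the tertiary allylic C4 would be weaker than in a simple allyl ether. It expected the two methyl groups to stabilise cationic, allyl-like character at C4 and to lower the barrier. The forecaster thought the ester group would help the cleavage slightly.

How long should the two partial bonds be? The forecaster reasoned that the tertiary centre would stretch C4-O7 beyond its length in the parent ether. It expected C10-C8 to stay long as well since cleavage would run ahead of bond formation.

What kind of numbers answer these questions? Both geometries and energies come from a neural network potential named OrbMol v2. Energies are gas-phase electronic energy, measured from the starting minimum, unless said otherwise.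

How high is the climb? The reactant faces a 33.4 kcal/mol barrier. The blind forecast of 29.0 kcal/mol for the barrier lies 4.4 kcal/mol under the calculated value. The step as a whole has a reaction energy of 7.5 kcal/mol, from start to end of the path. The path began from one initial conformer.

How much bonding does the saddle point carry? GFN2-xTB yielded the Wiberg bond orders. The two bonds drawn as forming and breaking appear as C10-C8 with a bond order of 0.33 in the transition structure and C4-O7 with a bond order of 0.26. On the ring side stand C2-C8 with a bond order of 1.19, C8-C1 with a bond order of 1.24 and O7-C2 with a bond order of 1.43. On the allyl side stand C3-C4 with a bond order of 1.40 and C10-C3 with a bond order of 1.49.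

Now the distances, beginning with the bond that breaks. The optimised reactant has C4-O7 of length 1.46 Å at the reactant end, and the saddle point has C4-O7 of length 2.15 Å at the saddle point. The forecast of 2.35 Å for C4-O7 is 0.20 Å longer than the calculated value.

The new bond remains. The product has C10-C8 of length 1.57 Å at the path's product end, and the saddle point has C10-C8 of length 2.19 Å in the transition structure. The guess of 2.45 Å for C10-C8 is 0.26 Å longer than the calculated value. The potential was trained to match ωB97M-V in def2-TZVPD. The energy of the saddle point was lowered by three tenths of a kcal/mol, to agree with DFT on related steps.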